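Start with what the forecaster had in hand, and what it lacked. It had the drawn reactant `[H]/N=N\C(N)/C=C\N`, the two products `N/C=C/CN` and `N#N`, and the list of bonds that change. It had no energy, no distance and no bond order from any calculation. You can read the same things from the labelled reaction, `N/[CH:1]=[CH:3]\[CH:2](N)/[N:7]=[N:8]\[H]>>N[CH2:1]/[CH:3]=[CH:2]/N.[N:8]#[N:7]`. H8 sits on N8. N8 is doubly bonded to N7, and N7 hangs on C2, the carbon that also carries an amino group. C2 is joined to C3, and C3 is doubly bonded to C1, which carries the other amino group. What has to happen? C1-H8 forms, N8-H8 breaks, and C2-N7 breaks. The two nitrogen atoms leave as a molecule of their own. The reacting atoms close a ring of six atoms at the transition state.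

How did the forecaster get from this to its guesses? The forecaster reasoned that releasing a very stable diatomic molecule should give the step an enormous driving force. It thought that trading a weak bond from nitrogen to hydrogen for a strong bond from carbon to hydrogen should add to that. The forecaster concluded that the transition state should therefore come early, and that the new bond to hydrogen would still be long there. The forecaster argued that the amino group on C2 would steady any positive character at that carbon as the leaving group departs, and that this should bring the barrier down. It reasoned that the amino group on C1 would make the hydrogen transfer easier, but it judged that this help would be moderate. From all this it expected a low barrier for a process of this kind. It expected the breaking bond to carbon to be clearly stretched.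

Now turn to the optimised saddle point, beginning with geometry. How long is the new bond to hydrogen there? The structure has C1-H8 measuring 1.77 Å at the transition state, to be set beside C1-H8 measuring 1.11 Å at the product end of the path. On that distance, the blind forecast of 1.55 Å for C1-H8 at the transition state is 0.22 Å shorter than the calculated value. And the bond that lets the nitrogen go? Its starting value is C2-N7 measuring 1.53 Å at the reactant end of the path, and at the top of the path you find C2-N7 measuring 1.99 Å at the transition state. The forecast of 1.98 Å for C2-N7 is 0.01 Å shorter than the calculated value and counts as a hit. The hydrogen's old bond is quickly told: the calculation finds N8-H8 measuring 1.06 Å at the reactant end of the path and N8-H8 measuring 1.13 Å at the transition state.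

What moves when the molecule crosses the saddle? The frequency analysis yields a single imaginary frequency of 382i cm-1, and within it C1-H8 makes up 63% of the stretching of the three forming and breaking bonds in the imaginary mode.

Next, how high is the climb? A word on conventions: energies are given in electronic energy at ωB97M-V/def2-TZVP//B3LYP-D3(BJ)/def2-SVP in the gas phase, unless something else is named, and a barrier is counted from the minimum at the reactant end of the path. Here are the levels side by side: on the geometries optimised at B3LYP-D3(BJ)/def2-SVP, the saddle point's and those of the minima on both sides, the barrier in electronic energy above the minimum at the reactant end of the path in the gas phase comes to 8.3 kcal/mol at B3LYP-D3(BJ)/def2-SVP, 13.4 kcal/mol at M06-2X/def2-TZVP and 14.6 kcal/mol at ωB97M-V/def2-TZVP. For the height of the climb, the blind forecast of 20.0 kcal/mol for the barrier in electronic energy above the minimum at the reactant end of the path at ωB97M-V/def2-TZVP//B3LYP-D3(BJ)/def2-SVP in the gas phase lies 5.4 kcal/mol over the calculated value. The far side of the path lies at a reaction energy of -51.0 kcal/mol in electronic energy between the minima at the two ends of the path at ωB97M-V/def2-TZVP//B3LYP-D3(BJ)/def2-SVP in the gas phase.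

Finally, how far have the bonds come at the saddle point? You need one more convention here: the bond orders are of Wiberg's kind, in the IAO basis and the charges are IAO charges, at B3LYP-D3(BJ)/def2-SVP. Bond by bond, C1-H8 stands at 16% of its change in bond order at the transition state, N8-H8 stands at 18% of its change in bond order, and C2-N7 stands at 47% of its change in bond order. Across these bonds, on average the three forming and breaking bonds stand at 27% of their change in bond order. As to where the saddle point lies on the path, the blind forecast that the transition state would be early holds: this is an early transition state.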